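How high is the barrier between the two structures of `c1(cc(c(OC[CH:2]=[CH2:8])[c:6]c1)Oc1ccc(c2c1nccc2)Cl)Cl>>C1Oc2c(cc(Cl)c[c:6]2[C@H:2]1[CH2:8])Oc1c2c(c(cc1)Cl)cccn2`? The change drawn is an attack of an aryl radical on an allyl group that closes a five-membered ring. Read off the drawing, the reactant has its unpaired electron on C6, a carbon of the chlorine-bearing benzene ring. C6 stands next to the ring carbon that holds the allyl ether oxygen, and the ring carbon beyond that one carries a second oxygen, the link to a chlorinated quinoline. In the allyl group, C2 is the inner alkene carbon and C8 the terminal methylene. The chain through the ether oxygen joins C2 back to the benzene ring, so a ring closes when C2-C6 forms. One bond forms and none breaks. C8-C2 becomes a single bond, and the product carries its unpaired electron on C8.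

How far apart are C2 and C6 in the transition state, and what has become of the double bond there? The computed geometry has a C2-C6 separation of 2.32 Å at the transition state and C8-C2 measuring 1.34 Å at the saddle. How does that double bond compare on the two sides of the step? The calculation finds C8-C2 of length 1.32 Å at the path's reactant end, against C8-C2 measuring 1.48 Å in the path's last minimum. In the same structure the new bond has C2-C6 of length 1.52 Å at the path's end.

Energies come next: gas-phase free energy (Grimme's treatment of low modes, at 298 K and 1 atm) is meant, measured from the reactant-side minimum. Energies and geometries come from OrbMol v2, a neural network potential. How high, then, is the barrier? The step has a 2.7 kcal/mol barrier. And where does it finish? It comes out with a -33.7 kcal/mol reaction energy between the path's two minima. The barrier is that of a single initial conformer. The potential imitates ωB97M-V in def2-TZVPD.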